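Look at `CC(C)(C)[C:8](=O)[C:2]#[N:6]` as it is drawn. You see a carbonyl carbon, C8, that carries three things: a tert-butyl group, its oxygen, and the cyano group, attached through the carbon C2. Beyond C2 sits the nitrogen N6, joined to C2 by a triple bond. Now look at the product, `CC(C)(C)[C:8](=O)[N+:6]#[C-:2]`. The cyano unit has been turned round: C8 is attached to N6, and the drawing puts a formal positive charge on N6 and a formal negative charge on C2. So two bonds are at stake. C8-C2 breaks, and C8-N6 forms. The tert-butyl group and the carbonyl oxygen keep all their bonds. The three reacting atoms C8, C2 and N6 make up a ring of three atoms at the transition state.

What would you say about this step from the structures alone? A forecaster who saw no number tried it. The forecaster reasoned that the acyl carbon would have to be carried round a tight angle with weak bonding to both ends at the top, so a costly climb was expected. It reasoned that the product with its formal charges should be the less stable isomer. From that the forecaster concluded that the transition state should look like the isocyanide and should lie late. The forecaster pictured the old bond as largely severed while the new contact would still be long, so the breaking bond was expected to change ahead of the forming one. No intermediate and no plateau were expected; the forecaster pictured a single continuous slide of the acyl group.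

Now walk along the path with me. Two conventions come in here: energies are given in electronic energy at B3LYP-D3(BJ)/def2-SVP in the gas phase, unless something else is named, and a barrier is counted from the minimum at the reactant end of the path, and the bond orders are of Wiberg's kind, in the IAO basis.

Where do the two contacts of C8 stand at the top? The calculation finds that at 46% of the stretch of the path in which the bonds change the electronic energy at B3LYP-D3(BJ)/def2-SVP in the gas phase is 44.9 kcal/mol above the minimum at the reactant end of the path, with C8-N6 at 1.94 Å (bond order 0.33), C8-C2 at 1.95 Å (0.38). Compare the two lengths and the two bond orders for yourself. Where on the path is the saddle point? The calculation answers that the transition state comes at 46% of the stretch of the path in which the bonds change. On the position: the blind forecast that the transition state would be late does not hold: judged by how far the bond changes have come, the transition state is central.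

How high is the top? The calculation gives a barrier in electronic energy above the minimum at the reactant end of the path at B3LYP-D3(BJ)/def2-SVP in the gas phase that comes to 44.9 kcal/mol. With the second functional on the same geometries it gives a barrier in electronic energy above the minimum at the reactant end of the path at ωB97M-V/def2-TZVP//B3LYP-D3(BJ)/def2-SVP in the gas phase that comes to 39.8 kcal/mol. On the height: the blind forecast of 48.0 kcal/mol for the barrier in electronic energy above the minimum at the reactant end of the path at B3LYP-D3(BJ)/def2-SVP in the gas phase lies 3.1 kcal/mol over the calculated value.

Next, look at the far end, where the acyl carbon has come over to the nitrogen side. There the calculation finds that at 98% of the stretch of the path in which the bonds change the electronic energy at B3LYP-D3(BJ)/def2-SVP in the gas phase is 22.0 kcal/mol above the minimum at the reactant end of the path, with C8-N6 at 1.47 Å (bond order 0.89), C8-C2 at 2.32 Å (0.06).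

Which bond changes at which place on the way? The calculation says that C8-C2 is half changed at 37% of the stretch of the path in which the bonds change, and that C8-N6 is half changed at 60% of that stretch. On the sequence: the blind forecast that C8-C2 would change before C8-N6 along the path has the numbers leaning in its favour: they put C8-C2 ahead, though not by enough on every measure for a firm call.

And does the path pause anywhere between its two ends? On its shape: the forecast that the path would run in one stage holds: the path has a single stage.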